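`C[C@:4]1([CH:7]=O)[CH:8]=[CH:3][CH:5]=[C:1]1c1ccncc1>>C[C:4]1=[C:1](c2ccncc2)[CH:5]=[CH:3][C@@H:8]1[CH:7]=O`

`C[C@@:4]1([CH:7]=O)[CH:8]=[CH:3][CH:5]=[C:1]1Cl>>C[C:4]1=[C:1](Cl)[CH:5]=[CH:3][C@H:8]1[CH:7]=O`

As drawn, from left to right, either reaction is a [1,5]-sigmatropic shift of an acyl group around a cyclopentadiene ring.

Common to the 4-pyridyl member and the chloro member is a five-membered carbon ring of C4, C8, C3, C5 and C1, with double bonds between C8 and C3 and between C5 and C1. C4 is the saturated ring atom; it carries a methyl group and a formyl group, whose carbon is C7. In both reactions the C7-C8 bond forms and the C7-C4 bond breaks, so the formyl group passes to the neighbouring ring carbon C8, which carries a hydrogen atom. In the same step C4-C1 rises to a double bond, C3-C5 rises to a double bond, C8-C3 drops to a single bond and C5-C1 drops to a single bond. The two members differ in the one group on C1: the 4-pyridyl member has a pyridine ring there, joined through the carbon opposite its nitrogen, and the chloro member has a chlorine atom. C1 is next to C4, the atom at the breaking bond, and C4 lies between C1 and C8. Each product is a cyclopentadiene in which C8 is the saturated ring atom, bearing the hydrogen atom and the formyl group, while the methyl group and the group on C1 stand on adjacent double-bonded carbons.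

Two barriers that lie 1.0 kcal/mol or less apart count as too close to call; either member's barrier starts from the reactant at its lowest located minimum; one set of geometries, from B3LYP-D3(BJ)/def2-SVP, serves both kinds of energy, and the harmonic frequencies come from there too; the level and the medium stay the same throughout: B3LYP-D3(BJ)/def2-SVP, in the gas phase; a free energy here means 298.15 K and an ideal gas at 1 atm for every molecule. In electronic energy one finds a barrier of 15.2 kcal/mol for the 4-pyridyl member and of 14.0 kcal/mol for the chloro member; the gap is 1.2 kcal/mol, and the lower barrier is the chloro member's. The barriers in free energy are 14.6 kcal/mol for the 4-pyridyl member and 13.7 kcal/mol for the chloro member; at 0.9 kcal/mol apart the two are too close to call. From electronic energy to free energy the 4-pyridyl member's barrier moves by -0.6 kcal/mol and the chloro member's by -0.3 kcal/mol: the gap (the chloro member's barrier less the 4-pyridyl member's) goes from -1.2 kcal/mol to -0.9 kcal/mol and so moves by 0.3 kcal/mol. Among 155 counted pairs that 129 reactions of the class form, 0.6 kcal/mol is the median size of a barrier's move and 0.5 kcal/mol that of a gap's; eight of ten gaps move by 1.0 kcal/mol or less; counted over the 65 pairs whose gap is called in electronic energy: the same order in free energy in 55, the other order in none, too close to call in 10; this pair is one of those counted. For a further pair of this class, what the gap is in electronic energy serves as the estimate in free energy, and 1.0 kcal/mol is what eight of ten keep within; a barrier by itself moves by 0.6 kcal/mol in the median, more than a gap (0.5 kcal/mol) but less than twice as far; how true the harmonic treatment is lies outside these numbers. With 0.3 kcal/mol, the move of this pair's gap lies within the 1.0 kcal/mol that eight of ten keep; the order of the two is called in electronic energy and too close to call in free energy.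

How often such an estimate holds was counted on some computed cases of the class; for further cases it may hold less often.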